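In `CC(=O)[CH:5]=[N+:1]=[N-:7].CC/[CH:4]=[CH:9]/C=O>>CC[C@H:4]1[C@H:5](C(C)=O)[N:1]=[N:7][C@@H:9]1C=O`, an acetyl group and one hydrogen sit on C5 of the diazo compound. C5 is bonded to N1, the central nitrogen with the formal positive charge, and the terminal N7 carries the formal negative charge. On the alkene, an ethyl group sits on C4 and a formyl group on C9, and each of these two carbons bears one hydrogen. As drawn, from left to right, this step is a 1,3-dipolar cycloaddition of a diazo compound to an alkene.

Which atoms of the diazo compound take on new partners? The chain runs C5, N1, N7, and its two ends, C5 and N7, are the atoms that bond to the alkene. N1 stands between them and gains no new partner.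

Which new bonds appear? Two bonds form: C5-C4 and N7-C9. The carbon with the acetyl group joins the carbon with the ethyl group, and the terminal nitrogen joins the carbon with the formyl group.

What becomes of the double bonds already drawn? C5-N1 drops to a single bond, and C4-C9 drops to a single bond. N1 and N7 are drawn with a double bond between them on both sides of the arrow. The carbon-oxygen double bonds of the acetyl and formyl groups stand unchanged as drawn.

What shape do the reacting atoms take on the way? At the saddle point, C5, N1, N7, C9 and C4 form a ring of five atoms.

What is new in the product? It holds a five-membered ring with both formal charges gone. C4 bears the ethyl group, C5 the acetyl group and C9 the formyl group, and each of these ring carbons keeps one hydrogen.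

Geometries from B3LYP-D3(BJ)/def2-SVP; on them electronic energies in the gas phase, barriers from the separated molecules. The barrier of this step: 18.0 kcal/mol at B3LYP/def2-SVP; 9.0 kcal/mol at B3LYP-D3(BJ)/def2-SVP; the move, -9.0 kcal/mol. The 633 steps of its class computed alike show -8.4 kcal/mol in the median for that change, eight of ten between -10.2 kcal/mol and -6.8 kcal/mol: this step lies inside that span. Add the class's median to a barrier at B3LYP/def2-SVP: in eight of ten or more of these steps the sum lay within 1.8 kcal/mol of the barrier at B3LYP-D3(BJ)/def2-SVP; on a next step of the class allow for as much. On this step itself 18.0 kcal/mol with the median added gives 9.6 kcal/mol, 0.6 kcal/mol from the 9.0 kcal/mol at B3LYP-D3(BJ)/def2-SVP: within that allowance.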